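What has to happen to the bonds when this nitrile imine meets this alkyne?

The bonds to be made and broken can be read from the atom labels of the reaction as drawn: `[CH:1]#[N+:9][NH-:4].COc1ccc([C:8]#[CH:6])cc1>>COc1ccc(-[c:8]2[cH:1][n:9][nH:4][cH:6]2)cc1`. As drawn, from left to right, this step is a 1,3-dipolar cycloaddition of a nitrile imine to an alkyne.

Two bonds form, C1-C8 and N4-C6, and no bond breaks outright. C1-N9 and C8-C6 are both drawn as triple bonds on the left, and each stands as a bond within a ring on the right. N9 and N4 are bonded on both sides of the arrow.

Now take the molecules one at a time. The nitrile imine `[CH:1]#[N+:9][NH-:4]` is a chain of three heavy atoms. C1 stands at one end and bears one hydrogen, and it is triple-bonded to N9, which carries a formal positive charge. N9 is singly bonded to N4, at the other end, which bears one hydrogen and a formal negative charge. Each end of the chain has hydrogen as its one substituent.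

The alkyne `[CH:6]#[C:8]c1ccc(OC)cc1` has its triple bond between C8 and C6. C6 is the terminal carbon and bears one hydrogen. C8 bears a benzene ring, and a methoxy group sits para to the alkyne on that ring. The benzene ring and the methoxy group hold none of the bonds that change.

The pairing of the ends is fixed by the labels: the carbon end of the chain meets the aryl-bearing alkyne carbon, and the nitrogen end meets the terminal alkyne carbon. The product `COc1ccc(-[c:8]2[cH:1][n:9][nH:4][cH:6]2)cc1` has one new five-membered ring, closed by the two new bonds, and it is drawn without formal charges. In that ring, C8 bears the methoxyphenyl group, C1, C6 and N4 each bear one hydrogen, and N9 bears none.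

In this class two molecules meet at the saddle point; level, geometries and harmonic frequencies: B3LYP-D3(BJ)/def2-SVP; ideal gases, 298.15 K, 1 atm each; barriers count from the separated molecules.

A Gibbs free energy of activation adds to the electronic barrier the changes in zero-point energy, thermal enthalpy and, times minus the temperature, entropy.

This reaction's barrier: 7.9 kcal/mol in electronic energy, 19.9 kcal/mol in free energy; the correction is +12.0 kcal/mol.

The entropy term alone comes to +11.5 kcal/mol: at the saddle point two molecules move as one unit, and free motion has turned into vibration.

108 reactions counted for the class: a median correction of +12.3 kcal/mol, four in five between +11.3 kcal/mol and +13.9 kcal/mol; here it lies inside that range.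

What to try on a further reaction of the class: add 12.3 kcal/mol, allow a margin of 1.6 kcal/mol; at least four cases in five stayed inside that.

For this reaction the sum is 20.2 kcal/mol, the computed barrier 19.9 kcal/mol: a gap of 0.3 kcal/mol, inside the margin.

How often such an estimate holds was counted on some computed cases of the class; for further cases it may hold less often.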